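What happens when methoxyketene meets bromoketene, and how high is the barrier?

Begin with the two drawings. In `CO[CH:9]=[C:1]=O` a methoxy group and a hydrogen sit on C9, and C9 is doubly bonded to C1, the middle carbon of the ketene, which also carries a doubly bonded oxygen. In `BrC=[C:6]=[O:7]` the bromine and a hydrogen sit on the end carbon, and that carbon is doubly bonded to C6, the middle carbon of this ketene; C6 is in turn doubly bonded to O7. So the methoxy group stands directly on a reacting atom, and the bromine stands one carbon away from C6. Every atom is drawn with no formal charge.

Now look at the product, `CO[C@H:9]1[C:1](=O)[O:7]/[C:6]1=C\Br`. All the atoms of both ketenes are still there. Walking around its ring, you pass C9, C1, O7, C6 and return to C9. The ring of this product has four atoms. Methoxyketene gives it a carbon-carbon pair, and bromoketene gives it a carbon-oxygen pair. C1 now bears the ring oxygen O7 and its own doubly bonded oxygen, which makes a ring ester group. C9 bears four different groups: the hydrogen, the methoxy group, C1 and C6. C6 keeps its double bond to the carbon with the bromine, and that double bond now lies outside the ring. The drawings tell us which atoms change partners, but the height of the barrier takes a calculation.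

Energies are electronic, at B3LYP-D3(BJ)/def2-SVP; the barrier is counted from the complex of the two partners; each number in a solvent rests on single points at the gas-phase geometries and is set against the gas phase; 0.5 kcal/mol or less counts as about the same. The calculation finds a barrier of 13.0 kcal/mol in the gas phase. The conductor-like model lowers the barrier by 4.6 kcal/mol in acetonitrile and lowers it by 2.4 kcal/mol in toluene. SMD lowers the barrier by 5.1 kcal/mol in acetonitrile and lowers it by 2.5 kcal/mol in toluene. Which of the two continuum models is used, the conductor-like one or SMD, moves the barrier by no more than 0.5 kcal/mol for either solvent. Charges are IAO charges. The labelled atoms are C9 with its methoxy group, its neighbour C1, C6 beside the carbon with the bromine, and O7 on C6; C9-C6 and C1-O7 are the new bonds, and C9-C1 and C6-O7 each drop to a single bond. The labelled atoms bear about as much charge, whatever its sign, at the transition state as at the reactant end of the path. Take 100 steps computed alike whose labelled atoms bear about as much charge, signs aside, at the transition state: acetonitrile in the conductor-like model lowers the barrier in 48 of them, leaves it about the same in 35 and raises it in 17; this step is among the 48 with the lower barrier; in SMD acetonitrile lowers this step's barrier.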